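`C[N+:1]([B-:4](F)(F)[CH2:7][C:5](c1cccc(C#N)c1)=[CH2:6])=[CH2:3]>>C[N:1]([B:4](F)F)[CH2:3][CH2:6][C:5](c1cccc(C#N)c1)=[CH2:7]`

`C[N+:1]([B-:4](F)(F)[CH2:7][C:5](C(F)(F)F)=[CH2:6])=[CH2:3]>>C[N:1]([B:4](F)F)[CH2:3][CH2:6][C:5](C(F)(F)F)=[CH2:7]`

Each of the two reactions drawn here, read from left to right, is a transfer of the allyl group from boron to the imine carbon within the adduct of an allylborane with an imine, over a ring of six, giving an aminoborane.

The single change between the two structures is the group on C5: a 3-cyanophenyl ring in the 3-cyanophenyl member, a trifluoromethyl group in the trifluoromethyl member. The phenyl ring of the 3-cyanophenyl member is joined to C5 through one ring carbon and holds its cyano group at the meta position. In each reactant, N1 carries a methyl group, is double-bonded to the methylene carbon C3 and is joined to B4; N1 has a formal positive charge and B4 a formal negative one. B4 also carries two fluorines and the methylene carbon C7. C7 is joined to C5, and C5 is double-bonded to the terminal methylene carbon C6. In both members C6-C3 forms and C7-B4 breaks. In the same step N1-C3 drops to a single bond, C6-C5 drops to a single bond and C5-C7 rises to a double bond. The ring consists of N1, C3, C6, C5, C7 and B4. C5 is a member of this ring and neither gains nor loses a neighbouring atom; the changed group therefore sits next to the reacting atoms C6 and C7. Each product is a neutral open chain: N1 bears the methyl group, C3 and B4, B4 keeps its two fluorines, and C6 links C3 to C5, which now ends in the methylene C7.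

Both kinds of energy are computed on one set of geometries, optimised at B3LYP-D3(BJ)/def2-SVP, with the harmonic frequencies from there; either member's barrier starts from the reactant at its lowest located minimum; the barriers are given at B3LYP-D3(BJ)/def2-SVP, in the gas phase, all of them; at 1.0 kcal/mol or less a gap counts as too close to call; 298.15 K and 1 atm, ideal gas, are the conditions of the free energies. The members are compared by their boat transition states, and the chair ones are left out.

The 3-cyanophenyl member's barrier stands at 13.6 kcal/mol and the trifluoromethyl member's at 16.3 kcal/mol in electronic energy; the 3-cyanophenyl member's is the lower by 2.7 kcal/mol.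

The 3-cyanophenyl member comes to a barrier of 14.8 kcal/mol in free energy, the trifluoromethyl member to one of 16.6 kcal/mol; the gap is 1.8 kcal/mol, and the lower barrier is the 3-cyanophenyl member's.

From electronic energy to free energy the 3-cyanophenyl member's barrier moves by +1.2 kcal/mol and the trifluoromethyl member's by +0.3 kcal/mol; the gap, the trifluoromethyl member's barrier less the 3-cyanophenyl member's, goes from +2.7 kcal/mol to +1.8 kcal/mol: a move of 0.9 kcal/mol.

Among 101 counted pairs that 97 reactions of the class form, the same change of the kind of energy moves a barrier by 1.6 kcal/mol in the median and a pair's gap by 0.3 kcal/mol, sizes without sign; eight of ten gaps move by 0.7 kcal/mol or less; of the 71 pairs whose gap is called in electronic energy, the order in free energy is the same in 64, the reverse in none and too close to call in 7; this pair is one of those counted.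

As for a further pair of this class, the gap in free energy is estimated as the gap in electronic energy, plus or minus 0.7 kcal/mol in eight cases of ten; against a gap's 0.3 kcal/mol, a barrier's own median move is 1.6 kcal/mol: twice as much or more; these numbers leave aside how near the harmonic treatment comes to the truth.

The gap of this pair moves by 0.9 kcal/mol, which lies beyond the 0.7 kcal/mol that covers eight cases of ten; the order of the two holds, with the 3-cyanophenyl member the lower in electronic energy as in free energy.

How often such an estimate holds was counted on some computed cases of the class; for further cases it may hold less often.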